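`c1coc([C:5]2=[CH:3][CH:4]=[CH:1][CH2:7][S:2]2)c1>>c1coc([C:5](=[S:2])/[CH:3]=[CH:4]\[CH:1]=[CH2:7])c1`

`COC(=O)[C:5]1=[CH:3][CH:4]=[CH:1][CH2:7][S:2]1>>COC(=O)[C:5](/[CH:3]=[CH:4]\[CH:1]=[CH2:7])=[S:2]`

One class holds both reactions shown: taken from left to right as drawn, either one is a six-electron ring opening of a 2H-thiopyran, in which the bond from sulfur to the saturated ring carbon breaks, to an open-chain thiocarbonyl compound with a cis middle double bond.

One group separates the two structures: the 2-furyl member has a furan ring where the methoxycarbonyl member has a methyl ester group. On the left-hand side of each reaction stands a six-membered ring of one sulfur and five carbons, holding two double bonds. Going round it, the atoms are S2, C5, C3, C4, C1 and C7, and C7 closes back onto S2. On the right-hand side stands an open chain with a sulfur at one end and a methylene carbon at the other. The bond changes are the same for both members. S2-C7 breaks, and the ring is gone. S2-C5 rises to a double bond. C4-C3 rises to a double bond, and so does C7-C1. C3-C5 drops to a single bond, and C1-C4 drops to a single bond. The changed group sits directly on C5, an atom whose bonds change, on both sides. On the left C5 is a ring carbon between S2 and C3; on the right it is the thiocarbonyl carbon. The furan ring is joined to C5 through the carbon next to its oxygen, and the ester group through its carbonyl carbon.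

Gas phase and electronic energy are common to the four reaction energies; for both members the reaction energy is taken between the reactant and the product, each at its lowest located minimum, right-hand side less left-hand side; a difference of 1.0 kcal/mol or less is too close to call; above that, the lower reaction energy is the more negative or less positive one; reactants and products keep the structures optimised at B3LYP-D3(BJ)/def2-SVP, at whichever level their energy is computed. The 2-furyl member's reaction energy at M06-2X/def2-TZVP amounts to 19.0 kcal/mol, the methoxycarbonyl member's to 24.2 kcal/mol, so that the 2-furyl member lies 5.2 kcal/mol lower. At ωB97M-V/def2-TZVP, 19.8 kcal/mol is computed as the reaction energy of the 2-furyl member, 25.3 kcal/mol as that of the methoxycarbonyl member: a difference of 5.5 kcal/mol, and the 2-furyl member lies lower. Subtracting the 2-furyl member's reaction energy from the methoxycarbonyl member's gives the energy of a formal exchange: the methoxycarbonyl member's reaction forwards, the 2-furyl member's backwards. Between M06-2X/def2-TZVP and ωB97M-V/def2-TZVP the shifts in reaction energy are +0.8 kcal/mol for the 2-furyl member, +1.1 kcal/mol for the methoxycarbonyl member; the difference reads +5.2 kcal/mol at M06-2X/def2-TZVP and +5.5 kcal/mol at ωB97M-V/def2-TZVP and so changes by 0.3 kcal/mol. From 242 reactions of this class 263 pairs were formed and counted: a reaction energy shifts by 1.4 kcal/mol in the median, a difference by 0.3 kcal/mol (sizes only); eight in ten differences change by 0.5 kcal/mol at most; 221 pairs can be ranked at M06-2X/def2-TZVP, and at ωB97M-V/def2-TZVP the ranking is unchanged in 217, reversed in none and lost, as too close, in 4; that count includes this pair. For one more pair from the class, carry the difference at M06-2X/def2-TZVP over unchanged; eight times out of ten the difference at ωB97M-V/def2-TZVP lies within 0.5 kcal/mol of that; in 217 of the 221 ranked pairs the lower member stays the same; single reaction energies are shifted at least twice as much, 1.4 kcal/mol against 0.3 kcal/mol in the median; what is measured is the change of level, not the error of either level. This pair's own difference changes by 0.3 kcal/mol between the two settings, within the rule's 0.5 kcal/mol; and the 2-furyl member keeps the lower reaction energy from M06-2X/def2-TZVP to ωB97M-V/def2-TZVP.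

How often such an estimate holds was counted on some computed cases of the class; for further cases it may hold less often.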